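`C[C:2]#[N+:6][C-:5](F)[CH:1]=[CH2:4]>>C[C:2]1=[N:6][C:5](F)=[CH:1][CH2:4]1`

`COC(=O)c1ccc([C-:5]([CH:1]=[CH2:4])[N+:6]#[C:2]C)cc1>>COC(=O)c1ccc([C:5]2=[CH:1][CH2:4][C:2](C)=[N:6]2)cc1`

Taken from left to right as drawn, the one reaction is a 1,5-electrocyclisation of a C-vinyl nitrile ylide and so is the other.

Both reactions start from the same open chain: C2, which carries a methyl group, is triply bonded to N6, N6 is joined to C5, and C5 is joined to C1, whose double bond runs to the methylene end C4. On this left-hand side, N6 bears a formal positive charge and C5 a formal negative charge. The right-hand side of each reaction is a neutral five-membered ring containing one nitrogen. The ring runs C2, N6, C5, C1, C4 and back to C2. C2-C4 forms, and this new bond closes the ring. No connection between atoms is gone. C5-C1 rises to a double bond. C1-C4 drops to a single bond. C2-N6 is drawn triple on the left-hand side and double on the right-hand side, for both members. The one group that is changed sits on C5, an atom whose bonds change, on both sides of each reaction. In the fluoro member, that group is a fluorine atom bonded directly to C5. In the 4-(methoxycarbonyl)phenyl member, it is a benzene ring bonded to C5 through one of its carbons, and the ester group stands further off, on the ring carbon opposite that one. On the right-hand side, C5 is the ring atom between N6 and C1.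

One definition serves both members: right-hand side less left-hand side, taken between the reactant and the product, each at its lowest located minimum; a difference of 1.0 kcal/mol or less is too close to call; above that, the lower reaction energy is the more negative or less positive one; the same structures, those optimised at B3LYP-D3(BJ)/def2-SVP, are used at both levels; only the level changes; the reaction energies stay electronic and in the gas phase.

At B3LYP-D3(BJ)/def2-SVP the reaction energy of the fluoro member is -45.0 kcal/mol and that of the 4-(methoxycarbonyl)phenyl member -42.4 kcal/mol; the fluoro member's reaction energy is the lower of the two, by 2.6 kcal/mol.

At ωB97M-V/def2-TZVP, -53.9 kcal/mol is computed as the reaction energy of the fluoro member, -51.9 kcal/mol as that of the 4-(methoxycarbonyl)phenyl member; the fluoro member's reaction energy is the lower of the two, by 2.0 kcal/mol.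

The difference, the 4-(methoxycarbonyl)phenyl member's reaction energy less the fluoro member's, is what a formal exchange would cost or give: the 4-(methoxycarbonyl)phenyl member's reaction forwards together with the fluoro member's backwards.

On going from B3LYP-D3(BJ)/def2-SVP to ωB97M-V/def2-TZVP the reaction energy of the fluoro member shifts by -8.9 kcal/mol, the one of the 4-(methoxycarbonyl)phenyl member by -9.5 kcal/mol; the difference between the two changes by 0.6 kcal/mol, from +2.6 kcal/mol to +2.0 kcal/mol.

The count for this class covers 112 pairs built from 98 reactions: one reaction energy shifts by 8.6 kcal/mol and a pair's difference by 0.7 kcal/mol (median sizes); in eight pairs out of ten the difference changes by 1.0 kcal/mol at most; a lower member can be named at B3LYP-D3(BJ)/def2-SVP in 81 pairs: at ωB97M-V/def2-TZVP the same member is lower in 76, the other in none, and the call is too close in 5; this pair was itself counted.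

In the case of one more pair from this class, the difference at B3LYP-D3(BJ)/def2-SVP is kept as the estimate at ωB97M-V/def2-TZVP, with 1.0 kcal/mol either way covering eight cases out of ten; the ranking is kept in 76 of 81 ranked pairs; single reaction energies are shifted at least twice as much, 8.6 kcal/mol against 0.7 kcal/mol in the median; agreement between the two settings is counted; the accuracy of either level is a separate matter.

For this pair the rule is off by 0.6 kcal/mol, a miss within the 1.0 kcal/mol that covers eight pairs in ten; at B3LYP-D3(BJ)/def2-SVP as at ωB97M-V/def2-TZVP, the lower reaction energy belongs to the fluoro member.

How often such an estimate holds was counted on some computed cases of the class; for further cases it may hold less often.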